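The bonds to be made join the two ends of `[CH:7]#[N+:6][CH2-:8]`, C7 and C8, to the two alkyne carbons of `CC(C)[C:2]#[C:4]C`, C2 and C4. No bond is drawn as breaking outright, yet C4-C2, a triple bond in the alkyne, stands as a double bond in each product, as does N6-C7, a triple bond in its partner. The alkyne carries an isopropyl group on C2 and a methyl group on C4. Its partner offers a carbon with one hydrogen, C7, and a carbon with two, C8. The pairing can therefore go two ways. On path 1, C7-C4 and C8-C2 form, as drawn in `[CH:7]#[N+:6][CH2-:8].CC(C)[C:2]#[C:4]C>>CC(C)[C:2]1=[C:4](C)[CH:7]=[N:6][CH2:8]1`. On path 2, C7-C2 and C8-C4 form, as drawn in `[CH:7]#[N+:6][CH2-:8].CC(C)[C:2]#[C:4]C>>CC(C)[C:2]1=[C:4](C)[CH2:8][N:6]=[CH:7]1`. Path 1 ends in `CC1=C(C(C)C)CN=C1` and path 2 in `CC1=C(C(C)C)C=NC1`, each a five-membered ring. The methylene carbon stands beside the isopropyl-bearing carbon in the ring of path 1 and beside the methyl-bearing carbon in the ring of path 2.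

Three questions stand open. What do the two saddle points look like? How high is the barrier on each path? And where do the two saddle points differ, if they differ at all?

Take path 1 to begin with. Its optimised saddle point has 2.46 Å for C7-C4 and 2.43 Å for C8-C2 at the transition state of path 1. Path 2 exchanges the two alkyne carbons, and its saddle point has 2.45 Å for C7-C2 and 2.44 Å for C8-C4 at the transition state of path 2.

Now the energies. The level here is ωB97M-V/def2-TZVP//B3LYP-D3(BJ)/def2-SVP in the gas phase and the kind of energy electronic energy, save where another is named; a barrier is measured from the separated molecules. For the two paths side by side, the barrier in electronic energy above the separated molecules at ωB97M-V/def2-TZVP//B3LYP-D3(BJ)/def2-SVP in the gas phase on path 1, 12.5 kcal/mol, and that on path 2, 12.1 kcal/mol, are about the same. Stated as a gap, the barrier in electronic energy above the separated molecules at ωB97M-V/def2-TZVP//B3LYP-D3(BJ)/def2-SVP in the gas phase of path 2 and that of path 1 lie 0.4 kcal/mol apart, which counts as about the same. On that gap, path 2 and path 1 lie too close to name a winner.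

That leaves the saddle points themselves, and here bond orders come in. Bond orders are Wiberg bond orders in the IAO basis, at B3LYP-D3(BJ)/def2-SVP. Which of the two new bonds has come further on path 1? C8-C2 and C7-C4 are about equally far along at the transition state of path 1. And on path 2, with the methylene carbon now facing the methyl-bearing carbon? C8-C4 and C7-C2 are about equally far along at the transition state of path 2. Where does each saddle point stand on the way from the separated molecules to the ring? The transition state is early in both paths. With the two structures set next to each other, the two paths are about the same in the mean share of their change in bond order that the two forming bonds have made and the synchronicity, all at the transition state.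

At the end of each path lies one of the two rings, isomers of one another. For these two products, the reaction energy in electronic energy between the separate, relaxed molecules of the two sides at ωB97M-V/def2-TZVP//B3LYP-D3(BJ)/def2-SVP in the gas phase on path 1, -92.7 kcal/mol, and that on path 2, -92.9 kcal/mol, are about the same. One pair of barriers remains, from the calculation that gave the geometries: the barrier in electronic energy above the separated molecules at B3LYP-D3(BJ)/def2-SVP in the gas phase on path 1, 10.1 kcal/mol, and that on path 2, 9.8 kcal/mol, are about the same.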